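The bonds to make and break can be read from `C[C:6](C)=[CH2:3].N[CH:8](N)[CH3:1]>>N[C:8](N)=[CH2:1].C[CH:6](C)[CH3:3]`: C6-H8 and C3-H1 form, H8-C8 and H1-C1 break. A class means here the same pattern of bonds that form, break or change their order, between the same elements; its members are steps of two public data sets, computed anew.

Start with the two molecules on the left. One is isobutene, a plain alkene with no heteroatom anywhere. Its double bond joins C6 and C3. C6 is the substituted end and carries two methyl groups; C3 is a methylene end with two hydrogens of its own. The other molecule is a saturated diamine on a skeleton of two carbons, C8 and C1. C8 carries two amino groups, the methyl carbon C1 and one hydrogen, H8. The drawing gives C1 three hydrogens of the same kind, and the one that takes part is called H1 here. Neither molecule has a ring, and nothing here carries a formal charge.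

The four reacting carbons are two pairs of neighbours: C6 and C3 on the alkene, C8 and C1 on the diamine. No carbon-carbon bond forms or breaks between the two molecules, the amino groups stay on C8, and the methyl groups stay on C6. What passes between the molecules is a pair of hydrogens: H8 from C8 to C6, and H1 from C1 to C3. C6-C3 drops to a single bond, and C8-C1 rises to a double bond. At the transition state the reacting atoms form a ring of six atoms, in the order C6, H8, C8, C1, H1, C3 around the ring.

The products are a diamino alkene, `[CH2:1]=[C:8](N)N`, with a new double bond between C8 and C1, now a methylene end, and isobutane, `C[CH:6](C)[CH3:3]`, in which C6 bears a hydrogen and C3 has become a third methyl group.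

Gas phase, electronic energies, barriers from the separated molecules; the geometries come from B3LYP-D3(BJ)/def2-SVP. -6.9 kcal/mol: by so much this step's barrier moves from B3LYP/def2-SVP, 50.3 kcal/mol, to B3LYP-D3(BJ)/def2-SVP, 43.4 kcal/mol. In its class, 71 steps computed alike, the same change comes to -5.7 kcal/mol in the median and to between -6.9 kcal/mol and -4.7 kcal/mol in eight of ten: this step lies at the lower edge of that span. What to allow for on a next step of this class computed alike: 1.2 kcal/mol around the barrier at B3LYP/def2-SVP with the class's median added, as in eight of ten or more of these steps. For this step the sum is 44.6 kcal/mol and the barrier at B3LYP-D3(BJ)/def2-SVP 43.4 kcal/mol: 1.2 kcal/mol apart, within the allowance; taken as it is, the barrier at B3LYP/def2-SVP misses that at B3LYP-D3(BJ)/def2-SVP by 6.9 kcal/mol; this step is one of the 71 steps counted.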